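Take nothing on trust except the drawings, and check those too: the first reaction is drawn as `C=[CH:10][N:5](O)[O:11][CH3:2]>>O/[N:5]=[O+:11]/[CH2-:2].C=[CH2:10]`, and the second reaction as `[H]/N=[C:7](N)/[C:13](C)=[N:4]\[C:8](C)=O>>[H]/N=[C:7](\N)[C:8](C)=O.C[C:13]#[N:4]`. Each labelled atom can be traced across the arrow, and that tracing comes ahead of everything else here.

Begin with the vinyl compound of the first reaction. What goes in is a nitrogen with three groups on it. N5 carries a vinyl group through C10, a hydroxyl group, and a methoxy group through O11. C2 is the methyl carbon of that methoxy group, and H2 is one of its hydrogens. The hydrogens of this drawing sit in three places: on the vinyl group, on the hydroxyl oxygen and on the methyl carbon. Now trace H2 across the arrow. It ends on C10. C10-H2 forms and C2-H2 breaks, a hydrogen passing from one carbon to another. N5-C10 breaks in the same step, and the vinyl carbon parts from nitrogen. What stands at the end that was absent at the start? Ethene, built from the former vinyl group and H2, and beside it a chain in which the hydroxyl group stays on N5. The drawing now gives N5 a double bond to O11, a formal plus charge on O11 and a formal minus charge on C2. A sceptic counts those charges and finds that they cancel. Every atom of the first reaction is now placed, and each claim up to here can be checked against the drawing.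

The level is ωB97M-V/def2-TZVP on geometries from B3LYP-D3(BJ)/def2-SVP in the gas phase throughout; each barrier is counted from the minimum at the reactant end of the path. A frequency calculation at B3LYP-D3(BJ)/def2-SVP gives the zero-point and thermal terms; the temperature is 298.15 K. For the first reaction, in kcal/mol: 80.5 in electronic energy, 76.6 with zero-point energy, 76.4 as an enthalpy, 77.2 as a free energy (harmonic, 1 atm), 77.0 as a free energy (low modes after Grimme, 1 M).

The second drawing gets the same audit. Its starting chain runs from C7 through C13 and N4 to C8. C7 carries an imine nitrogen with its hydrogen and an amino group. C13 carries a methyl group and is double-bonded to N4. C8 is the carbonyl carbon of an acetyl group on N4. The hydrogens of this drawing sit on the imine nitrogen, the amino group and the two methyl groups, and each of them stays where it is across the arrow. Now trace the acetyl group. On the right C8 stands on C7: C8-C7 forms, C7-C13 breaks and C8-N4 breaks. C13 and N4 leave as acetonitrile, with the methyl group still on C13, and C13-N4, drawn double on the left, is drawn triple on the right. C7 keeps its imine nitrogen and its amino group, and now bears the acetyl group directly. Every atom of this drawing is formally neutral at both ends. At the saddle point the calculation places the reacting atoms in a ring of four atoms.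

For the second reaction, in kcal/mol: 80.3 in electronic energy, 77.6 with zero-point energy, 77.4 as an enthalpy, 79.0 as a free energy (harmonic, 1 atm), 78.2 as a free energy (low modes after Grimme, 1 M). A move of the standard state from 1 atm to 1 M changes neither free-energy barrier: one species goes in and one saddle point comes out in each reaction. The low modes' treatment after Grimme moves the first reaction's barrier by about -0.3 and the second's by about -0.8 kcal/mol in the last step, apart from the standard state.

Return to the drawings, where a sceptic takes no single feature for the whole account. Each start carries a methyl group, each has a nitrogen among the atoms that change partners, and each ends with a carbon fragment bearing a multiple bond: ethene in one, acetonitrile in the other. The elements differ: the start of the first reaction has one nitrogen and two oxygens, the start of the second has three nitrogens and one oxygen. What travels differs too: a hydrogen passes between carbons in the first reaction, an acetyl group passes from nitrogen to carbon in the second. The first reaction ends with formal charges on its chain, and the second ends neutral throughout. With the two starting structures laid next to each other, in the first reaction a hydrogen is among the atoms whose bonds form or break, in the second reaction none is; both start from one molecule and end as more than one; the two are paired because their electronic barriers lie within 5.0 kcal/mol, their heavy atoms within three, they share no molecule and are not of one class. In electronic energy the two barriers lie within 1.0 kcal/mol of each other; in free energy (low modes after Grimme, 1 M) the second reaction's is the higher by 1.2 kcal/mol. Step by step, the first reaction's barrier less the second's changes by -1.2 with zero-point energy, by 0.0 on the way to enthalpy, by -0.8 on the way to free energy and by +0.6 kcal/mol in the last step: together -1.4 kcal/mol, from +0.2 kcal/mol in electronic energy to -1.2 kcal/mol in free energy (low modes after Grimme, 1 M); a plus raises the first reaction's barrier against the second's. The largest of the four parts is that of zero-point energy; in 81 of every 100 pairs of this kind (a hydrogen at the changing bonds in one reaction alone; both from one molecule to more than one) chosen as this one is, computed alike, in which one step leads at all, the same step leads; the parts of zero-point energy and of the last step have opposite signs. Zero-point energy shifts the first reaction's barrier by -3.9 and the second reaction's by -2.7 kcal/mol; the lower of the two steps is the first reaction's.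

C2-H2, the bond that breaks in the methyl group, sits on the carbon joined to O11. The drawings show seven bonds to hydrogen at the start of the first reaction and nine at the start of the second. The first reaction has seven modes above 2,500 cm-1 in the reactant and six at the saddle point; the second has nine and nine; in both the first count equals the number of bonds to hydrogen atoms; C2-H2, the one bond to hydrogen that breaks in the first reaction, stands beside one such mode that is missing at its saddle point; the second reaction has no bond to hydrogen that breaks and keeps every such mode. The modes above 2,500 cm-1 move the first reaction's barrier by -4.3 and the second's by -0.2 kcal/mol: the first reaction's part is the lower; all other modes together move the first's by +0.4 and the second's by -2.5 kcal/mol. In this pair, as in 82 of 100 of its kind, the lower zero-point step is that of the reaction with a hydrogen among the atoms whose bonds form or break; here every pair of the kind is counted, whichever step leads, and only the two zero-point steps are compared. In the first reaction one stretch of a bond to hydrogen, a mode above 2,500 cm-1, is there in the reactant and not at the saddle point: that of the bond that breaks; its zero-point energy comes off the barrier; of the gap of 4.1 kcal/mol that the modes above 2,500 cm-1 put between the two zero-point steps, all other modes together close 2.9 kcal/mol again.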